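The bonds to be made and broken are read from the reaction as drawn, `C[c:9]1[n:8][n:11][cH:2][n:7][n:5]1.OC[C:10]#[CH:3]>>C[C@@:9]12[N:8]=[N:11][C@@H:2]([N:7]=[N:5]1)[C:10](CO)=[CH:3]2`. As drawn, from left to right, this step is a Diels-Alder reaction of an azine with an alkyne. The azine, `C[c:9]1[n:8][n:11][cH:2][n:7][n:5]1`, is a tetrazine: a six-membered ring of C9, N8, N11, C2, N7 and N5 in which the two carbons stand opposite each other. C9 carries a methyl group and C2 a hydrogen. The alkyne, `[CH:3]#[C:10]CO`, is propargyl alcohol; its terminal carbon C3 bears a hydrogen, and C10 bears the hydroxymethyl group. Two bonds form: C9-C3 joins the methyl-bearing ring carbon to the terminal alkyne carbon, and C2-C10 joins the ring carbon with the hydrogen to the alkyne carbon with the hydroxymethyl group. No bond breaks. C3-C10 drops to a double bond. C9-N5, C9-N8, N7-C2 and N11-C2 each drop to a single bond, and N5-N7 and N8-N11 each rise to a double bond. The product, `C[C@:9]12[CH:3]=[C:10](CO)[C@H:2]([N:7]=[N:5]1)[N:11]=[N:8]2`, is a bicyclic molecule with C9 and C2 as its bridgeheads, linked by three bridges of two atoms each: N8-N11, N5-N7 and C3-C10. Any two of these bridges make up a six-membered ring with the bridgeheads. One set of geometries, optimised at B3LYP-D3(BJ)/def2-SVP, serves both levels; reaction energies are differences between the separate, relaxed molecules of the two sides; electronic energies in the gas phase are used throughout. This step's reaction energy is -38.9 kcal/mol at M06-2X/def2-TZVP and -41.6 kcal/mol at ωB97M-V/def2-TZVP: the reaction energy shifts by -2.7 kcal/mol. Over 182 counted steps of this class, the shift has its median at -3.1 kcal/mol; -4.0 kcal/mol to -2.2 kcal/mol holds eight of ten; this step is among those counted and lies inside that span. With a further step of this class in hand, the estimate of the reaction energy at ωB97M-V/def2-TZVP is the value at M06-2X/def2-TZVP less 3.1 kcal/mol, with a margin of 0.9 kcal/mol (how far that span reaches from its median); the margin tells how well the one level can stand in for the other in this class, not how accurate either is. On this step: -38.9 kcal/mol less 3.1 kcal/mol gives -42.0 kcal/mol; the value computed at ωB97M-V/def2-TZVP is -41.6 kcal/mol; the difference, 0.4 kcal/mol, is inside the margin; the rule aside, 2.7 kcal/mol separates the value at M06-2X/def2-TZVP from the value at ωB97M-V/def2-TZVP.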